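`N[C:5](=[O:2])/[C:6](O)=[CH:3]/N`

One bond has to be made: C3-O2 forms, joining the amide oxygen O2 to the carbon C3 that carries the amino group. Nothing is broken outright. In the drawn structures C6-C3 drops to a single bond, C5-C6 rises to a double bond, and C5-O2 drops to a single bond. The reactant `N[C:5](=[O:2])/[C:6](O)=[CH:3]/N` thus turns into `N[C:5]1=[C:6](O)[CH:3](N)[O:2]1`.

What does the product look like? O2, C5, C6 and C3 are linked in a chain in the open molecule, so the new bond closes a small ring. The amino group on C5, the hydroxyl group on C6 and the amino group on C3 all stay where they were.

What shape does the saddle point have? The reacting atoms form a ring of four atoms there. The saddle point and the minima on both sides of it were optimised at B3LYP-D3(BJ)/def2-SVP in the gas phase; every other level enters as a single point on those geometries.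

How high is the barrier, and how does the number differ from level to level? A convention is needed before any energy is named: energies are given in electronic energy at B3LYP-D3(BJ)/def2-SVP in the gas phase, unless something else is named, and a barrier is counted from the minimum at the reactant end of the path.

At the level of the geometries, the ring closure has a 51.3 kcal/mol barrier in electronic energy above the minimum at the reactant end of the path at B3LYP-D3(BJ)/def2-SVP in the gas phase. The next level in turn assigns the same step a 51.3 kcal/mol barrier in electronic energy above the minimum at the reactant end of the path at M06-2X/def2-TZVP//B3LYP-D3(BJ)/def2-SVP in the gas phase. The third level yields a 49.3 kcal/mol barrier in electronic energy above the minimum at the reactant end of the path at ωB97M-V/def2-TZVP//B3LYP-D3(BJ)/def2-SVP in the gas phase.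

Where does the product end of the path lie? The calculation finds a reaction energy in electronic energy between the minima at the two ends of the path at B3LYP-D3(BJ)/def2-SVP in the gas phase that comes to 48.4 kcal/mol. On the same geometries there is a reaction energy in electronic energy between the minima at the two ends of the path at M06-2X/def2-TZVP//B3LYP-D3(BJ)/def2-SVP in the gas phase that comes to 44.6 kcal/mol. Then comes a reaction energy in electronic energy between the minima at the two ends of the path at ωB97M-V/def2-TZVP//B3LYP-D3(BJ)/def2-SVP in the gas phase that comes to 43.9 kcal/mol.

What remains is the shift of the barrier at each of the two single-point levels. Set against B3LYP-D3(BJ)/def2-SVP, M06-2X/def2-TZVP//B3LYP-D3(BJ)/def2-SVP moves the barrier, counted from the minimum at the reactant end of the path, by 0.0 kcal/mol, which counts as about the same, both in electronic energy in the gas phase. Set against B3LYP-D3(BJ)/def2-SVP, ωB97M-V/def2-TZVP//B3LYP-D3(BJ)/def2-SVP lowers the barrier, counted from the minimum at the reactant end of the path, by 2.0 kcal/mol, both in electronic energy in the gas phase.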